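`C=C[CH2:8][C:5](=[C:4]=O)[NH2:6]`

A: Three atoms carry the change: C8, C5 and C4, and at the saddle point they close a ring of three. In `C=C[CH2:8][C:5](=[C:4]=O)[NH2:6]` the methylene carbon C8 of the allyl group is bonded to C5, which also bears the amino nitrogen N6 and is doubly bonded to C4, the carbon that holds the oxygen.

B: And the product?

A: `C=C[CH2:8][C:4](=O)[C-:5]=[NH2+:6]`. C8 has moved to the neighbouring carbon. C8-C4 forms and C8-C5 breaks, in the same step. As drawn, C4 is now a carbonyl carbon with C8 on one side and C5 on the other. C5 carries a formal negative charge and N6 a formal positive one. C5-N6 rises to a double bond, and C5-C4 drops to a single bond.

B: So an allyl group walks from one carbon to the next. Where were the structures found?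

A: The saddle point and the minima on both sides were optimised at B3LYP-D3(BJ)/def2-SVP in the gas phase. The two other levels are single points on those structures.

B: Then the open questions are these. How high is the climb? How much does the number move when the dispersion term is taken away, and how much when the level is changed altogether?

A: One convention to begin with: energies are given in electronic energy at B3LYP-D3(BJ)/def2-SVP in the gas phase, unless something else is named, and a barrier is counted from the minimum at the reactant end of the path.

B: Start with the dispersion term.

A: For this saddle point, at B3LYP-D3(BJ)/def2-SVP, in electronic energy, the D3(BJ) dispersion term moves the barrier, counted from the minimum at the reactant end of the path, by 0.6 kcal/mol, which counts as about the same.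

B: And the other level?

A: Here the calculation says that, set against B3LYP-D3(BJ)/def2-SVP, M06-2X/def2-TZVP//B3LYP-D3(BJ)/def2-SVP raises the barrier, counted from the minimum at the reactant end of the path, by 3.8 kcal/mol, both in electronic energy in the gas phase.

B: Now the barriers themselves, in that order of levels.

A: For the migration of C8, with the saddle point and the minima on both sides kept as optimised at B3LYP-D3(BJ)/def2-SVP, the barrier in electronic energy above the minimum at the reactant end of the path in the gas phase comes to 39.9 kcal/mol at B3LYP-D3(BJ)/def2-SVP, 40.5 kcal/mol at B3LYP/def2-SVP and 43.6 kcal/mol at M06-2X/def2-TZVP.

B: What about the two ends of the path?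

A: At the geometry's own level the step has a reaction energy of 19.9 kcal/mol in electronic energy between the minima at the two ends of the path at B3LYP-D3(BJ)/def2-SVP in the gas phase. Next comes a reaction energy of 19.7 kcal/mol in electronic energy between the minima at the two ends of the path at B3LYP/def2-SVP//B3LYP-D3(BJ)/def2-SVP in the gas phase. The third value is a reaction energy of 21.5 kcal/mol in electronic energy between the minima at the two ends of the path at M06-2X/def2-TZVP//B3LYP-D3(BJ)/def2-SVP in the gas phase.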